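`O=c1o[cH:5][cH:6][cH:1][c:4]1F.COc1ccc([C:9]#[CH:3])cc1`

What does exchanging the 4-methoxyphenyl group on C9 of the alkyne for a dimethoxyboryl group do to the barrier of its addition across the fluorinated ring, and to the transition state of that addition?

The 4-methoxyphenyl member is drawn as `O=c1o[cH:5][cH:6][cH:1][c:4]1F.COc1ccc([C:9]#[CH:3])cc1>>COc1ccc([C:9]2=[CH:3][C@H:5]3OC(=O)[C@:4]2(F)[CH:1]=[CH:6]3)cc1`. The dimethoxyboryl member uses the same ring, `O=c1o[cH:5][cH:6][cH:1][c:4]1F`, with the alkyne `[CH:3]#[C:9]B(OC)OC`. In the ring, C4 bears the fluorine and is bonded to the carbonyl carbon, C5 is bonded to the ring oxygen, and C1 and C6 lie between them. The alkyne adds across C4 and C5: C4-C9 forms and C5-C3 forms. C9-C3 goes from a triple bond to a double bond, C1-C6 rises to a double bond, and C4-C1 and C6-C5 each drop to a single bond. The carbonyl carbon and the ring oxygen stay in the product as a bridge between C4 and C5.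

The varied group stands directly on C9, an atom that gains a bond. The other alkyne carbon, C3, also gains a bond and carries hydrogen. Everything else is common to the two members. How high is the barrier in each member?

What follows is electronic energy at ωB97M-V/def2-TZVP on geometries from B3LYP-D3(BJ)/def2-SVP in the gas phase wherever nothing else is named, with each barrier counted from the separated molecules. For the exchange of the group, from the 4-methoxyphenyl member to the dimethoxyboryl member the barrier in electronic energy above the separated molecules at ωB97M-V/def2-TZVP//B3LYP-D3(BJ)/def2-SVP in the gas phase goes down by 2.5 kcal/mol, from 20.7 kcal/mol to 18.2 kcal/mol.

What do the two transition states look like? By bond order is meant the Wiberg bond order in the IAO basis, by charge the IAO charge, at B3LYP-D3(BJ)/def2-SVP. For their place on the path, the transition state is early in both members. How far has the new bond at the changed atom come? For that bond, the share of its change in bond order that C4-C9 has made at the transition state of the dimethoxyboryl member, 23%, is larger than that at the transition state of the 4-methoxyphenyl member, 16%.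

Which of the two new bonds has come further within each member? The calculation settles this member by member: at the transition state of the 4-methoxyphenyl member, C4-C9 is less advanced than C5-C3, and at the transition state of the dimethoxyboryl member, C5-C3 is further along than C4-C9. Turning to the bond at the far end of the alkyne and to the two ring carbons that take up the new bonds, the two members are about the same in the share of its change in bond order that C5-C3 has made, the charge on C4 and the charge on C5, all at the transition state.

What charge do the alkyne carbons carry? At the carbon that holds the varied group, the charge on C9 at the transition state of the 4-methoxyphenyl member, 0.00 e, is more positive than that at the transition state of the dimethoxyboryl member, -0.13 e. At the hydrogen-bearing carbon, the charge on C3 at the transition state of the dimethoxyboryl member, -0.19 e, is more positive than that at the transition state of the 4-methoxyphenyl member, -0.22 e.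

Where does the step end? For the two products, the reaction energy in electronic energy between the separate, relaxed molecules of the two sides at ωB97M-V/def2-TZVP//B3LYP-D3(BJ)/def2-SVP in the gas phase for the 4-methoxyphenyl member, -39.5 kcal/mol, is lower than that for the dimethoxyboryl member, -36.8 kcal/mol.

With the energies of the geometry method itself, the barrier in electronic energy above the separated molecules at B3LYP-D3(BJ)/def2-SVP in the gas phase for the 4-methoxyphenyl member, 13.7 kcal/mol, is higher than that for the dimethoxyboryl member, 11.7 kcal/mol.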